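What sits on the reacting atoms in `COC(=O)[CH:7]=[N+:5]=[N-:8].O=C(C(F)(F)F)[C:2]1=[CH:3]CCC1>>COC(=O)[C@@H:7]1[N:5]=[N:8][C@@H:3]2CCC[C@:2]12C(=O)C(F)(F)F`? On the left, C7 carries the ester group and one hydrogen, and it is joined to N5, which in turn is joined to the terminal nitrogen N8. In the other reactant, C2 and C3 are the two ends of the double bond in a ring of five carbons. C2 carries a carbonyl group that bears the trifluoromethyl group, and C3 carries one hydrogen. The drawing demands two new bonds: C7-C2 forms and N8-C3 forms. C7-N5 drops to a single bond, and C2-C3 drops to a single bond. C2 ends up bonded to four carbons.

As drawn, from left to right, this step is a 1,3-dipolar cycloaddition of a diazo compound to an alkene.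

What has to be known before any barrier can be read? The level at which the structures were found. The saddle point and the minima on both sides were optimised at B3LYP-D3(BJ)/def2-SVP in the gas phase, and at the saddle point the reacting atoms form a ring of five atoms. Every other level here is a single point on those geometries. Two questions stay open. What barrier does each level give for this saddle point? And how far does each stand from the geometry's own level?

For the energies, unless the sentence names something else, read every energy as electronic energy at B3LYP-D3(BJ)/def2-SVP in the gas phase and every barrier as measured from the separated molecules. The starting number is a 10.8 kcal/mol barrier in electronic energy above the separated molecules at B3LYP-D3(BJ)/def2-SVP in the gas phase.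

A single number leaves the question open. What remains once the dispersion term is taken out of the energy? The calculation arrives at a 22.2 kcal/mol barrier in electronic energy above the separated molecules at B3LYP/def2-SVP//B3LYP-D3(BJ)/def2-SVP in the gas phase. A different functional is the next test, on the same structures. What does M06-2X/6-31G(d) say? On the same geometries, the answer comes to a 13.2 kcal/mol barrier in electronic energy above the separated molecules at M06-2X/6-31G(d)//B3LYP-D3(BJ)/def2-SVP in the gas phase. And what does M06-2X/def2-TZVP say, with its other basis set? Those geometries now yield a 19.2 kcal/mol barrier in electronic energy above the separated molecules at M06-2X/def2-TZVP//B3LYP-D3(BJ)/def2-SVP in the gas phase.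

What of the two ends of the path, which deserve the same scrutiny? The optimised minima carry a -23.4 kcal/mol reaction energy in electronic energy between the separate, relaxed molecules of the two sides at B3LYP-D3(BJ)/def2-SVP in the gas phase. With the dispersion term taken out, the same geometries carry a -12.6 kcal/mol reaction energy in electronic energy between the separate, relaxed molecules of the two sides at B3LYP/def2-SVP//B3LYP-D3(BJ)/def2-SVP in the gas phase. Next come a -31.5 kcal/mol reaction energy in electronic energy between the separate, relaxed molecules of the two sides at M06-2X/6-31G(d)//B3LYP-D3(BJ)/def2-SVP in the gas phase and a -22.4 kcal/mol reaction energy in electronic energy between the separate, relaxed molecules of the two sides at M06-2X/def2-TZVP//B3LYP-D3(BJ)/def2-SVP in the gas phase.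

Now the differences at the saddle point, in the same sequence. How much of the barrier hangs on the dispersion term? At B3LYP-D3(BJ)/def2-SVP, in electronic energy, the D3(BJ) dispersion term lowers the barrier, counted from the separated molecules, by 11.4 kcal/mol. How far off the geometry's own level does the next level stand? In electronic energy in the gas phase, the change from B3LYP-D3(BJ)/def2-SVP to M06-2X/6-31G(d)//B3LYP-D3(BJ)/def2-SVP raises the barrier, counted from the separated molecules, by 2.4 kcal/mol. And the last one, with its other basis set? In electronic energy in the gas phase, the change from B3LYP-D3(BJ)/def2-SVP to M06-2X/def2-TZVP//B3LYP-D3(BJ)/def2-SVP raises the barrier, counted from the separated molecules, by 8.4 kcal/mol.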